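Look first at what you can read off the drawing, `[CH2:5]=[CH:2]/[C:4](=[CH:8]\[CH:3]=[CH:6]/[CH3:7])c1cccc(C#N)c1`. At one end of the conjugated chain sits a methyl group, C7, joined to C6. At the other end sits C4, and C4 carries two groups: a benzene ring with a cyano group in the meta position, and a vinyl group made of C2 and C5. Between C7 and C4 stand C6, C3 and C8, with double bonds at C6-C3 and C8-C4.

Which hydrogen moves? It is H7, on the methyl carbon C7, and H7-C7 breaks on both paths. Where can H7 land? The fork has two branches, and you should write out both of them.

On one branch, H7 lands on C4, the carbon that bears the ring and the vinyl group: `C=C/[C:4](c1cccc(C#N)c1)=[CH:8]\[CH:3]=[CH:6]/[CH3:7]>>C=C[C@@H:4](c1cccc(C#N)c1)/[CH:8]=[CH:3]\[CH:6]=[CH2:7]`. H7-C4 forms, C7-C6 and C3-C8 rise to double bonds, and C6-C3 and C8-C4 drop to single bonds. This is the one-five hydrogen shift to Z-alkene. Its product, `[CH2:7]=[CH:6]/[CH:3]=[CH:8]\[C@@H:4](C=C)c1cccc(C#N)c1`, has C4 as a stereocentre bearing hydrogen, ring, vinyl group and a diene.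

On the other branch, H7 lands on C5, the end of the vinyl group: `N#Cc1cccc(/[C:4]([CH:2]=[CH2:5])=[CH:8]/[CH:3]=[CH:6]\[CH3:7])c1>>N#Cc1cccc([C:4](=[CH:2]/[CH3:5])/[CH:8]=[CH:3]\[CH:6]=[CH2:7])c1`. H7-C5 forms, C7-C6, C3-C8 and C4-C2 rise to double bonds, and C6-C3, C8-C4 and C2-C5 drop to single bonds. This is the one-seven hydrogen shift to EZ-alkenes. Its product, `[CH2:7]=[CH:6]/[CH:3]=[CH:8]\[C:4](=[CH:2]/[CH3:5])c1cccc(C#N)c1`, has a methyl group again, now on C2, and C4 keeps its double bond count of one, now to C2.

What would you expect from these drawings alone? The forecaster reasoned that C4 would have to become tetrahedral on the one-five path. It thought that the conjugation among ring, vinyl group and diene would then be lost, and that the transition state would already pay part of that price. The forecaster argued that the bare methylene end C5 should be the easiest carbon to pyramidalize. It reasoned that the one-seven product would keep a conjugated chain on the ring. The forecaster expected that the one-seven path would have the lower barrier, and it guessed a size for the gap.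

Unless something else is named, an energy here is an electronic energy at ωB97M-V/def2-TZVP on geometries from B3LYP-D3(BJ)/def2-SVP in the gas phase, and a barrier is counted from the reactant at its lowest located minimum. Now the two barriers: the blind forecast that the one-seven hydrogen shift to EZ-alkenes path would have the lower barrier holds: the barrier in electronic energy above the reactant at its lowest located minimum at ωB97M-V/def2-TZVP//B3LYP-D3(BJ)/def2-SVP in the gas phase on the one-five hydrogen shift to Z-alkene path, 42.3 kcal/mol, is higher than that on the one-seven hydrogen shift to EZ-alkenes path, 27.7 kcal/mol. The blind forecast of 7.0 kcal/mol for the gap by which the one-seven hydrogen shift to EZ-alkenes path would lie below the other, both barriers taken in electronic energy above the reactant at its lowest located minimum at ωB97M-V/def2-TZVP//B3LYP-D3(BJ)/def2-SVP in the gas phase, came out 7.6 kcal/mol too small.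

How far has each path come at its saddle point? Charges are IAO charges and bond orders are Wiberg bond orders in the IAO basis, at B3LYP-D3(BJ)/def2-SVP. The transition state is central in both paths. For the two bonds that hand H7 across, at the transition state of the one-seven hydrogen shift to EZ-alkenes path, H7-C7 and H7-C5 are about equally far along.

Where does that leave the fork? The barrier in electronic energy above the reactant at its lowest located minimum at ωB97M-V/def2-TZVP//B3LYP-D3(BJ)/def2-SVP in the gas phase of the one-five hydrogen shift to Z-alkene path lies 14.6 kcal/mol above that of the one-seven hydrogen shift to EZ-alkenes path. The one-seven hydrogen shift to EZ-alkenes path is favoured over the one-five hydrogen shift to Z-alkene path, of the paths computed.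

What can you say about the two saddle points side by side? Begin with what they share: the two paths are about the same in the mean share of their change in bond order that the two forming and breaking bonds have made, the charge on H7, the charge on C7 and the synchronicity, all at the transition state. Now turn to the carbon that receives H7, a different atom on each branch. At the saddle point of one branch you find C4 with a charge of -0.08 e at the transition state of the one-five hydrogen shift to Z-alkene path. The other branch has C5 with a charge of -0.33 e at the transition state of the one-seven hydrogen shift to EZ-alkenes path.

Now the products you read off the drawings: the reaction energy in electronic energy between the separate, relaxed molecules of the two sides at ωB97M-V/def2-TZVP//B3LYP-D3(BJ)/def2-SVP in the gas phase on the one-five hydrogen shift to Z-alkene path, 7.1 kcal/mol, is higher than that on the one-seven hydrogen shift to EZ-alkenes path, 0.8 kcal/mol.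

One more pair of barriers remains for you to set beside the first pair: the barrier in electronic energy above the reactant at its lowest located minimum at B3LYP-D3(BJ)/def2-SVP in the gas phase on the one-seven hydrogen shift to EZ-alkenes path, 21.7 kcal/mol, is lower than that on the one-five hydrogen shift to Z-alkene path, 40.8 kcal/mol.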